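Exam question: follow the step drawn below from its reactant end towards its product end, and state where the transition state lies, how high the barrier is and in what order the two new bonds form.

At the reactant end, every bond stands as drawn on the left of this scheme: `C/[N+:8]([CH2-:7])=[CH:6]\c1ccc(F)cc1.Br[C:9]#[CH:4]>>C[N:8]1[CH2:7][CH:4]=[C:9](Br)[C@H:6]1c1ccc(F)cc1`. The step drawn here, read from left to right, is a 1,3-dipolar cycloaddition of an azomethine ylide to an alkyne.

The left side holds two separate molecules. In `[CH2-:7]/[N+:8](C)=[CH:6]/c1ccc(F)cc1`, N8 carries the positive formal charge and is bonded to three carbons: that of a methyl group, C7 by a single bond and C6 by a double bond. C7 is a methylene end with the negative formal charge, and C6 bears one hydrogen and the fluorophenyl ring. In `[CH:4]#[C:9]Br`, a triple bond joins C9 to C4; C9 bears the bromine and C4 a hydrogen.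

Reading across to the right side, two bonds form: C6-C9 and C7-C4. C7 is joined to C4 and C6 to C9, so a ring closes through N8, and the drawn product holds a five-membered ring of N8, C7, C4, C9 and C6. The formal charges are gone from it. C6-N8, double on the left, drops to a single bond. C9-C4 stands as a double bond on the right, with the bromine still on C9, and C6 has become a stereocentre carrying the fluorophenyl ring.

Now the path, which needs two conventions. For the energies, unless something else is named, an energy here is an electronic energy at B3LYP-D3(BJ)/def2-SVP in the gas phase, and a barrier is counted from the complex of the two partners. For the bonds, charges are IAO charges and bond orders are Wiberg bond orders in the IAO basis.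

Where on the path does the transition state lie? The transition state lies at 18% of the stretch of the path in which the bonds change. Reaching it costs a barrier in electronic energy above the complex of the two partners at B3LYP-D3(BJ)/def2-SVP in the gas phase that comes to 2.2 kcal/mol. Beside that figure stands a barrier in electronic energy above the complex of the two partners at ωB97M-V/def2-TZVP//B3LYP-D3(BJ)/def2-SVP in the gas phase that comes to 2.7 kcal/mol.

Which of the two new bonds has come further at that saddle point? At the transition state, C7-C4 and C6-C9 are about equally far along. How far have they come there? The two forming bonds have made 13% of their change in bond order at the transition state, on average: by that measure (under 40% early, over 60% late) it is early; where it lies on the way, in per cent of the stretch, is another measure.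

The atoms to read next are C6 and C9, and C7 and C4. 25% into the stretch of the path in which the bonds change, the electronic energy at B3LYP-D3(BJ)/def2-SVP in the gas phase stands at 2.0 kcal/mol above the complex of the two partners; C6-C9 is 2.55 Å long (bond order 0.18), C7-C4 is 2.52 Å long (0.21).

Do C6-C9 and C7-C4 change one after the other or together? Along the path C7-C4 and C6-C9 change together. The path has a single stage.

Then C6-C9 and C7-C4 are the bonds to read once again. 97% into the stretch of the path in which the bonds change, the electronic energy at B3LYP-D3(BJ)/def2-SVP in the gas phase stands at 68.2 kcal/mol below the complex of the two partners; C6-C9 is 1.62 Å long (bond order 0.92), C7-C4 is 1.59 Å long (0.96). The point at 97% of that stretch is not the path's end: its energy stands 15.4 kcal/mol above the minimum at the product end of the path. The step as a whole carries a reaction energy of -83.6 kcal/mol in electronic energy between the minima at the two ends of the path at B3LYP-D3(BJ)/def2-SVP in the gas phase.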